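The bonds that have to change can be read straight off the drawing, `N#Cc1ccc[c:6]([S@+:4]([CH2-:7])[CH2:2][CH3:9])c1>>N#Cc1ccc[c:6]([S:4][CH3:7])c1.[CH2:2]=[CH2:9]`: H9-C7 forms, H9-C9 breaks and C2-S4 breaks. On the left, S4 carries the positive charge and holds three carbons: the ring carbon C6, the negatively charged methylene carbon C7 and the ethyl carbon C2. The benzene ring also carries a cyano group, and that group stays as it is on both sides of the drawing. H9 starts on C9, the ethyl carbon with no bond to S4, and ends on C7. C7 is then a methyl carbon on sulfur. C9-C2 rises to a double bond, and those two carbons leave as the alkene.

The step drawn here, read from left to right, is an alpha',beta elimination of a free sulfonium ylide over five centres, the ylide carbon taking the beta hydrogen, giving an alkene and a sulfide.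

A chemist reading this wants to know a few things. How high is the saddle point between these two sides? What becomes of that figure when the same structures are scored at other levels? How much energy comes out at the end?

Here energies are given in electronic energy at ωB97M-V/def2-TZVP//B3LYP-D3(BJ)/def2-SVP in the gas phase and a barrier is counted from the reactant at its lowest located minimum, unless something else is named. In the calculation, this step faces a 20.8 kcal/mol barrier at ωB97M-V/def2-TZVP//B3LYP-D3(BJ)/def2-SVP in the gas phase, in electronic energy, above the reactant at its lowest located minimum.

Now the structures stay untouched: the saddle point and the minima remain where they are, and only the method used to score them is swapped. Side by side, the barrier in electronic energy above the reactant at its lowest located minimum in the gas phase, always with the saddle point and the minima on both sides as optimised at B3LYP-D3(BJ)/def2-SVP, comes to 12.6 kcal/mol at B3LYP-D3(BJ)/def2-SVP, 13.6 kcal/mol at B3LYP-D3(BJ)/6-31G(d), 15.9 kcal/mol at B3LYP-D3(BJ)/def2-TZVP, 17.2 kcal/mol at M06-2X/6-311+G(d,p) and 20.8 kcal/mol at ωB97M-V/def2-TZVP.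

The next two figures are each read against the level that produced the geometries. From B3LYP-D3(BJ)/def2-SVP to B3LYP-D3(BJ)/def2-TZVP//B3LYP-D3(BJ)/def2-SVP the barrier, counted from the reactant at its lowest located minimum, rises by 3.3 kcal/mol; both barriers are in electronic energy in the gas phase. From B3LYP-D3(BJ)/def2-SVP to M06-2X/6-311+G(d,p)//B3LYP-D3(BJ)/def2-SVP the barrier, counted from the reactant at its lowest located minimum, rises by 4.6 kcal/mol; both barriers are in electronic energy in the gas phase.

What remains is the other end of the path, with the sulfide and the alkene as products. The step ends with a -35.1 kcal/mol reaction energy at B3LYP-D3(BJ)/def2-SVP in the gas phase, in electronic energy, between the minima at the two ends of the path. It shows a -30.8 kcal/mol reaction energy at ωB97M-V/def2-TZVP//B3LYP-D3(BJ)/def2-SVP in the gas phase, in electronic energy, between the minima at the two ends of the path.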